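`O=[C:4]=[CH:7]Br.BrC=[C:9]=[O:2]`

Two identical molecules of `O=C=CBr` meet in this step, each a cumulated chain in which an oxygen is doubly bonded to a central carbon and that carbon is doubly bonded to a terminal carbon bearing a hydrogen and a bromine. In the one molecule the reacting atoms are the central carbon C4 and the brominated terminal carbon C7. In the other they are the central carbon C9 and its oxygen O2, while the brominated carbon next to C9 stays outside the new ring. The bonds C7-C9 and C4-O2 form, and the product `O=[C:4]1[O:2]/[C:9](=C\Br)[C@H:7]1Br` is a four-membered ring holding one oxygen, with a carbonyl group at C4, a bromine at C7 and a bromomethylene group on C9.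

The forecaster reasoned that the terminal carbon C7 would attack the central carbon C9, and that O2 would then close onto C4. It reasoned that the bromine on C7 should make this carbon a somewhat poorer nucleophile, and that the bromine of the other molecule should matter little at C9 and O2. The barrier was therefore expected to lie near that of the unsubstituted parent dimerisation, perhaps somewhat above it. For the reaction energy the forecaster argued that two pi bonds would be exchanged for two sigma bonds, and that the small ring would take back part of this gain.

A convention for the energies comes next: unless something else is named, an energy here is an electronic energy at ωB97M-V/def2-TZVP on geometries from B3LYP-D3(BJ)/def2-SVP in the gas phase, and a barrier is counted from the separated molecules. For the approach of the two molecules the calculation finds a 14.3 kcal/mol barrier in electronic energy above the separated molecules at ωB97M-V/def2-TZVP//B3LYP-D3(BJ)/def2-SVP in the gas phase. The blind forecast of 28.0 kcal/mol for the barrier in electronic energy above the separated molecules at ωB97M-V/def2-TZVP//B3LYP-D3(BJ)/def2-SVP in the gas phase lies 13.7 kcal/mol over the calculated value. The ring closure ends at a reaction energy of -34.4 kcal/mol in electronic energy between the separate, relaxed molecules of the two sides at ωB97M-V/def2-TZVP//B3LYP-D3(BJ)/def2-SVP in the gas phase. On the energy of the step as a whole, the blind forecast of -20.0 kcal/mol for the reaction energy in electronic energy between the separate, relaxed molecules of the two sides at ωB97M-V/def2-TZVP//B3LYP-D3(BJ)/def2-SVP in the gas phase lies 14.4 kcal/mol over the calculated value.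

The same saddle point carries other numbers at other levels of theory: with the saddle point and the minima on both sides kept as optimised at B3LYP-D3(BJ)/def2-SVP, the barrier in electronic energy above the separated molecules in the gas phase comes to 12.1 kcal/mol at B3LYP-D3(BJ)/def2-SVP, 9.9 kcal/mol at B3LYP-D3(BJ)/6-31G(d), 12.3 kcal/mol at B3LYP-D3(BJ)/def2-TZVP, 14.4 kcal/mol at M06-2X/def2-TZVP and 14.3 kcal/mol at ωB97M-V/def2-TZVP. Each level can be held against that of the geometry. With the Pople-type basis, set against B3LYP-D3(BJ)/def2-SVP, B3LYP-D3(BJ)/6-31G(d)//B3LYP-D3(BJ)/def2-SVP lowers the barrier, counted from the separated molecules, by 2.2 kcal/mol, both in electronic energy in the gas phase. For the triple-zeta basis and the same functional, set against B3LYP-D3(BJ)/def2-SVP, B3LYP-D3(BJ)/def2-TZVP//B3LYP-D3(BJ)/def2-SVP moves the barrier, counted from the separated molecules, by 0.2 kcal/mol, which counts as about the same, both in electronic energy in the gas phase. With another functional, set against B3LYP-D3(BJ)/def2-SVP, M06-2X/def2-TZVP//B3LYP-D3(BJ)/def2-SVP raises the barrier, counted from the separated molecules, by 2.3 kcal/mol, both in electronic energy in the gas phase.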